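`O/[CH:7]=[CH:9]/[CH3:4].C[C:8](C)=[NH:1]`

On one side of this case stands an enol: C7 carries a hydroxyl group and is double-bonded to C9, and C9 carries the methyl carbon C4, which holds the hydrogen H4. On the other side stands an imine, in which C8 carries two methyl groups and is double-bonded to N1. The reaction as drawn is `O/[CH:7]=[CH:9]/[CH3:4].C[C:8](C)=[NH:1]>>C[C:8](C)([NH2:1])[CH:7](O)[CH:9]=[CH2:4]`. In the drawn product, C8 carries N1, C7 and the two methyl groups, while C7 keeps its hydroxyl group and C9 and C4 form a terminal double bond. Three changes can be read directly from these structures: C8-C7 forms, N1-H4 forms and C4-H4 breaks. C7-C9 drops to a single bond, C4-C9 rises to a double bond and C8-N1 drops to a single bond. The reacting atoms C4, H4, N1, C8, C7 and C9 form a ring of six atoms at the transition state.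

The forecaster pictured a hydrogen-transfer addition of the ene type. The forecaster reasoned that the ring would mean a concerted step through a single saddle with no intermediate. The forecaster argued that the hydroxyl group on C7 would leave C9 as the electron-rich end of the enol and would give the forming carbon-carbon bond no help. The forecaster thought that C8 would be a weak electrophile with its two methyl groups. The forecaster assumed that H4 would bring no special acidity from its plain methyl group. The forecaster concluded that the barrier would lie above those of simpler additions of this type to carbonyl partners.

The forecaster expected the contact between C7 and C8 to run ahead of the N1-H4 bond. The forecaster reasoned that the nitrogen lone pair would be a weak acceptor of hydrogen until the carbon framework had rearranged its electron density. The forecaster judged that a high barrier and a product not strongly downhill should place the saddle roughly midway.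

With those expectations set out, the account turns to the calculation. What follows is electronic energy at B3LYP-D3(BJ)/def2-SVP in the gas phase wherever nothing else is named, with each barrier counted from the complex of the two partners. The charges are IAO charges and the bond orders are of Wiberg's kind, in the IAO basis. Three bonds carry the account along the path: C8-C7, N1-H4 and C4-H4. The first point to inspect lies close to the reactant end of the stretch in which these bonds change. 2% into the stretch of the path in which the bonds change, the electronic energy at B3LYP-D3(BJ)/def2-SVP in the gas phase stands at 9.6 kcal/mol above the complex of the two partners; C8-C7 is 2.67 Å long (bond order 0.03), N1-H4 is 1.90 Å long (0.06), C4-H4 is 1.10 Å long (0.87).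

How many stages does the path pass through? The blind forecast that the path would run in one stage holds: the path has a single stage. Where, then, does the summit stand? The transition state comes at 40% of the stretch of the path in which the bonds change. The climb to this saddle amounts to a barrier in electronic energy above the complex of the two partners at B3LYP-D3(BJ)/def2-SVP in the gas phase that comes to 31.7 kcal/mol. Beside it stands a barrier in electronic energy above the complex of the two partners at ωB97M-V/def2-TZVP//B3LYP-D3(BJ)/def2-SVP in the gas phase that comes to 39.8 kcal/mol. The blind forecast of 40.0 kcal/mol for the barrier in electronic energy above the complex of the two partners at B3LYP-D3(BJ)/def2-SVP in the gas phase came out 8.3 kcal/mol too high.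

As to the position of the saddle, the blind forecast that the transition state would be central holds: judged by how far the bond changes have come, the transition state is central. The structure of the saddle can also be read bond by bond. At the transition state, N1-H4 is further along than C8-C7. At the transition state, C4-H4 and N1-H4 are about equally far along.

Do the bonds change together or one after the other? C8-C7 is half changed at 57% of the stretch of the path in which the bonds change, N1-H4 is half changed at 37% of that stretch, and C4-H4 is half changed at 36% of that stretch. The blind forecast that C8-C7 would change before N1-H4 along the path is one that the numbers lean against: they put N1-H4 ahead, though not by enough on every measure for a firm call.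

Past the saddle, the same three bonds come up for inspection once more. 74% into the stretch of the path in which the bonds change, the electronic energy at B3LYP-D3(BJ)/def2-SVP in the gas phase stands at 18.1 kcal/mol above the complex of the two partners; C8-C7 is 2.03 Å long (bond order 0.63), N1-H4 is 1.02 Å long (0.87), C4-H4 is 2.04 Å long (0.05). At 74% of that stretch the path is not yet at its end: the energy there lies 22.6 kcal/mol above the minimum at the product end of the path. The step as drawn has a reaction energy in electronic energy between the minima at the two ends of the path at B3LYP-D3(BJ)/def2-SVP in the gas phase that comes to -4.5 kcal/mol.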